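`Cl/[CH:1]=[CH:5]/[CH:7]=[CH2:2].C[N:4]=[O:9]>>C[N:4]1[C@H:1](Cl)[CH:5]=[CH:7][CH2:2][O:9]1`

`[CH2:1]=[CH:5][CH:7]=[CH2:2].C[N:4]=[O:9]>>C[N:4]1[CH2:1][CH:5]=[CH:7][CH2:2][O:9]1`

The two reactions drawn here belong to one class: read from left to right, each is a hetero-Diels-Alder reaction of a diene with a heterodienophile.

A single change separates the two drawings: the chloro member bears a chlorine atom on C1 of the diene, where the hydrogen member bears a hydrogen atom. C1 is a reacting atom: it gains a bond to N4, and the changed group sits directly on it. The diene is chlorobutadiene in the chloro member and butadiene in the hydrogen member, its four-carbon chain running C1, C5, C7, C2. The partner in both is nitrosomethane, with a methyl group on N4 and a double bond from N4 to O9. In both reactions C1-N4 forms and C2-O9 forms. C1-C5 drops to a single bond, C7-C2 drops to a single bond, N4-O9 drops to a single bond, and C5-C7 rises to a double bond. No bond breaks. Each product is a six-membered ring of N4, C1, C5, C7, C2 and O9, with the methyl group on N4. In the chloro member's product, chlorine stands on C1, next to N4, and C1 is a stereocentre.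

Both members' barriers are counted from the separated molecules; two barriers that lie 1.0 kcal/mol or less apart count as too close to call; both kinds of energy rest on the geometries computed at B3LYP-D3(BJ)/def2-SVP, and the harmonic frequencies are computed there too; all barriers here come from one level, B3LYP-D3(BJ)/def2-SVP, in the gas phase; 298.15 K and 1 atm, ideal gas, are the conditions of the free energies; at the saddle point the two molecules move as one: of two molecules' translation and rotation only one molecule's is left, and the free energy counts that loss where the electronic energy does not. The members are compared by their exo transition states, and the endo ones are left out. The chloro member's barrier stands at 12.2 kcal/mol and the hydrogen member's at 11.6 kcal/mol in electronic energy; with 0.6 kcal/mol between the two, the barriers are too close to call. The chloro member comes to a barrier of 27.4 kcal/mol in free energy, the hydrogen member to one of 26.2 kcal/mol: the two lie 1.2 kcal/mol apart, and the hydrogen member has the lower barrier. Going from electronic energy to free energy, the barrier of the chloro member moves by +15.2 kcal/mol, that of the hydrogen member by +14.6 kcal/mol; the hydrogen member's barrier less the chloro member's makes a gap of -0.6 kcal/mol before the change and of -1.2 kcal/mol after, a move of 0.6 kcal/mol. Across 509 counted pairs of 516 reactions in this class, barriers move by 15.2 kcal/mol in the median, gaps by 0.4 kcal/mol, each taken without its sign; in eight of ten pairs the gap moves by 0.7 kcal/mol at most; of the 357 pairs whose gap is called in electronic energy, the order in free energy is the same in 325, the reverse in none and too close to call in 32; the count takes in this pair too. When a further pair of the class is taken up, what the gap is in electronic energy serves as the estimate in free energy, and eight of ten stay within 0.7 kcal/mol of that; a barrier by itself moves by 15.2 kcal/mol in the median, at least twice as far as a gap (0.4 kcal/mol); these numbers leave aside how near the harmonic treatment comes to the truth. Worked on this pair: a move of 0.6 kcal/mol, within the allowance of 0.7 kcal/mol; and an order that cannot be called in electronic energy is called in free energy: the lower barrier is the hydrogen member's.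

How often such an estimate holds was counted on some computed cases of the class; for further cases it may hold less often.

Outside that comparison, on the same geometries, the more reliable ωB97M-V/def2-TZVP gives electronic barriers of 22.0 kcal/mol for the chloro member and 21.9 kcal/mol for the hydrogen member.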